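The forecaster could see the drawn structures, the list of bonds that change, and the level and medium at which the answer was wanted; it could see no energy, no length and no bond order. The reactant is `NC(O)C(O)C(=O)O`, written with labels as `N[CH:5]([OH:6])[CH:3](O)[C:8](=O)O`. C5 carries an amino group and the hydroxyl oxygen O6, C3 carries a second hydroxyl group and the carboxyl carbon C8. The products are `N/[CH:5]=[CH:3]/O` and `O=[C:8](O)[OH:6]`. To get from one side to the other, C8-O6 forms, C3-C8 breaks and C5-O6 breaks, while C3-C5 rises to a double bond. The four reacting atoms C5, O6, C8 and C3 close a ring of four atoms at the transition state.

From this the forecaster reasoned toward a barrier in two moves. It thought that a cyclic array of only four atoms, in which two bonds have to be given up, should make the step costly. It also argued that the amino group on C5 would support the positive character growing there as O6 leaves, and that the carboxyl carbon would be a ready place for the oxygen to land. The forecaster concluded that the barrier should lie below that of an unassisted shift of this kind, yet should remain high.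

On geometry, the forecaster expected C5-O6 to be the bond stretched furthest, since it judged the amino group to make that cleavage easy. It expected C3-C8 to be stretched considerably as well, though somewhat behind. The forecaster pictured the bond orders as roughly evenly exchanged overall, so it guessed a central transition state.

The geometry of the saddle point comes before any energy. The calculation gives C5-O6 at 1.43 Å at the reactant end of the path and C3-C8 at 1.52 Å. At the saddle point it gives 1.58 Å for C8-O6 and 1.59 Å for C3-C8 and 2.09 Å for C5-O6 at the transition state. For what the lengths mean in terms of bonding, a convention is needed: the bond orders are of Wiberg's kind, in the IAO basis and the charges are IAO charges, at B3LYP-D3(BJ)/def2-SVP. On that footing the calculation finds that the bond order of C3-C8 at the transition state, 0.80, is larger than that of C5-O6, 0.27. The new bond shows a C8-O6 bond order of 0.65 at the transition state. Expressed as progress, C5-O6 has made 72% of its change in bond order, and C8-O6 has made 56% of its change in bond order. For the carbon-carbon bond, C3-C8 has made 15% of its change in bond order. As for the sequence, along the path C3-C8 lags behind C5-O6, and along the path C3-C8 lags behind C8-O6. The calculation also finds that the path runs in one stage, and that on average the three forming and breaking bonds stand at 48% of their change in bond order at the transition state.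

The charges at the two ends of the departing bond can be followed as well. The calculation gives a charge of 0.18 e on C5 at the reactant end of the path and a charge of 0.16 e on C5 at the transition state. For the migrating oxygen it gives a charge of -0.55 e on O6 at the reactant end of the path and a charge of -0.58 e on O6 at the transition state.

Now the energies, for which one statement of convention applies: what follows is electronic energy at ωB97M-V/def2-TZVP on geometries from B3LYP-D3(BJ)/def2-SVP in the gas phase wherever nothing else is named, with each barrier counted from the minimum at the reactant end of the path. The calculation gives a barrier of 43.8 kcal/mol in electronic energy above the minimum at the reactant end of the path at ωB97M-V/def2-TZVP//B3LYP-D3(BJ)/def2-SVP in the gas phase. How the value depends on the functional can be read from single points: on this one geometry the barrier in electronic energy above the minimum at the reactant end of the path in the gas phase comes to 41.9 kcal/mol at B3LYP-D3(BJ)/def2-SVP, 46.4 kcal/mol at M06-2X/def2-TZVP and 43.8 kcal/mol at ωB97M-V/def2-TZVP. Across the whole step the calculation gives a reaction energy of 4.2 kcal/mol in electronic energy between the minima at the two ends of the path at ωB97M-V/def2-TZVP//B3LYP-D3(BJ)/def2-SVP in the gas phase.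

The guesses can then be taken one at a time. On the height of the step, the blind forecast of 40.0 kcal/mol for the barrier in electronic energy above the minimum at the reactant end of the path at ωB97M-V/def2-TZVP//B3LYP-D3(BJ)/def2-SVP in the gas phase came out 3.8 kcal/mol too low. On the bond to the departing oxygen, the blind forecast of 2.10 Å for C5-O6 at the transition state came out 0.01 Å too long, which counts as a hit. On the carbon-carbon bond, the forecast of 1.95 Å for C3-C8 came out 0.36 Å too long. On where the saddle point lies along the path, the blind forecast that the transition state would be central holds: the transition state is central.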